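Which bonds does the step `[H]/N=[CH:4]/[NH:9]CO.C=[CH2:5]>>OC[NH2:9].[H]/N=[CH:4]/[CH:5]=C` change, and what does its barrier come to? C4-C5 must form, N9-H5 must form, H5-C5 must break and N9-C4 must break. In this step, as in every member of its class, a carbon-carbon bond forms, a hydrogen-nitrogen bond forms, a carbon-hydrogen bond breaks and a carbon-nitrogen bond breaks; the members are steps that start from two molecules, all from a public data set and recomputed here. For the class it counts which bonds change and which of them share an atom, nothing else in the molecules; no member has more than 10 non-hydrogen atoms. One reactant, `[H]/N=[CH:4]/[NH:9]CO`, is an open chain. Its C4 bears one hydrogen, a double bond to a terminal nitrogen that carries one hydrogen of its own, and a single bond to N9. N9 bears one hydrogen and a hydroxymethyl group, whose oxygen ends the chain. The other reactant, `C=[CH2:5]`, is ethene: C5 bears H5 and a further hydrogen and is double-bonded to a methylene end. C5 replaces N9 on C4, and N9 receives H5 from C5. At the saddle point the reacting atoms C4, C5, H5 and N9 form a ring of four atoms. The step gives two molecules. N9 now bears the former H5 beside its own hydrogen and the hydroxymethyl group: this is aminomethanol, `[NH2:9]CO`. The new carbon-carbon link stands in `[H]/N=[CH:4]/[CH:5]=C`, where C4 bears C5 in place of N9 and C5 bears one hydrogen and its double bond to the methylene end. In this class two molecules meet at the saddle point; level, geometries and harmonic frequencies: B3LYP-D3(BJ)/def2-SVP; ideal gases, 298.15 K, 1 atm each; barriers count from the separated molecules. A Gibbs free energy of activation adds to the electronic barrier the changes in zero-point energy, thermal enthalpy and, times minus the temperature, entropy. The electronic barrier of this step, 73.8 kcal/mol, becomes 82.0 kcal/mol in free energy: the correction amounts to +8.2 kcal/mol. Two molecules become one unit at the saddle point, so free motion turns into vibration: the entropy term alone comes to +10.7 kcal/mol. Among 130 steps of this class the correction runs from +8.3 kcal/mol to +11.2 kcal/mol in four cases of five, with +9.7 kcal/mol as its median; the step told here lies under that range. The rule to carry over: electronic barrier plus 9.7 kcal/mol gives the barrier in free energy, within 1.5 kcal/mol for at least four in five counted steps. This step's own sum, 83.5 kcal/mol, misses the computed 82.0 kcal/mol by 1.5 kcal/mol: inside the margin; the margin is the longer of that range's two sides from the median, so a step beyond the end nearer the median can still lie inside it.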